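`C[C:9](C)([C:5]#[CH:7])[O:6][S@@:2](=O)C(F)(F)F>>C[C:9](C)=[C:5]=[CH:7][S:2](=O)(C(F)(F)F)=[O:6]`

`C[C:9](C)([C:5]#[CH:7])[O:6][S@@:2](=O)c1ccc(Br)cc1>>C[C:9](C)=[C:5]=[CH:7][S:2](=O)(c1ccc(Br)cc1)=[O:6]`

Read from left to right, both reactions drawn here are of one class: each is a [2,3] rearrangement of a propargyl sulfinate to an allenyl sulfone.

The trifluoromethyl member and the 4-bromophenyl member share one reacting frame. C9 is a tertiary carbon that carries two methyl groups, the oxygen O6 and the alkyne carbon C5. C5 is triply bonded to C7, the terminal alkyne carbon with its hydrogen. O6 links C9 to the sulfinyl sulfur S2, which also bears a doubly bonded oxygen. In both reactions the new bond C7-S2 forms and the bond C9-O6 breaks. The reacting atoms C7, C5, C9, O6 and S2 form a ring of five atoms at the transition state. As drawn, C5-C9 rises to a double bond and O6-S2 rises to a double bond, while C7-C5, a triple bond in the reactant, is a double bond in the product. The one group that is changed stands on S2, an atom that gains a bond. In the trifluoromethyl member S2 carries a carbon bearing three fluorines; in the 4-bromophenyl member it carries a benzene ring through one ring carbon, with bromine on the ring carbon opposite. Each product is an allenyl sulfone: C7, C5 and C9 make up the allene, with the two methyl groups on C9 and the hydrogen on C7, and S2 on C7 carries two oxygens, O6 among them, and the changed group.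

The barriers are given at B3LYP-D3(BJ)/def2-SVP, in the gas phase, all of them; the geometries come from B3LYP-D3(BJ)/def2-SVP for both kinds of energy, the harmonic frequencies from the same level; two barriers that lie 1.0 kcal/mol or less apart count as too close to call; for either member a barrier is the height above the reactant at its lowest located minimum; 298.15 K and 1 atm, ideal gas, are the conditions of the free energies. In electronic energy one finds a barrier of 29.1 kcal/mol for the trifluoromethyl member and of 30.0 kcal/mol for the 4-bromophenyl member; with 0.9 kcal/mol between the two, the barriers are too close to call. The barriers in free energy are 28.5 kcal/mol for the trifluoromethyl member and 29.9 kcal/mol for the 4-bromophenyl member; between the two lies a gap of 1.4 kcal/mol, the trifluoromethyl member being the lower. Between electronic energy and free energy the two barriers move by -0.6 kcal/mol (the trifluoromethyl member) and -0.1 kcal/mol (the 4-bromophenyl member); with its sign, as the 4-bromophenyl member's barrier less the trifluoromethyl member's, the gap reads +0.9 kcal/mol and then +1.4 kcal/mol: a move of 0.5 kcal/mol. Among 41 counted pairs that 35 reactions of the class form, 1.1 kcal/mol is the median size of a barrier's move and 0.5 kcal/mol that of a gap's; eight of ten gaps move by 1.6 kcal/mol or less; the order that is called in electronic energy, in 13 pairs, stands in free energy in 10, is turned round in none and is too close to call in 3; this pair is among those counted. When a further pair of the class is taken up, carry the gap over from electronic energy to free energy unchanged and allow 1.6 kcal/mol, which covers eight cases of ten; a single barrier is another matter: its median move, 1.1 kcal/mol, is at least twice the gap's, 0.5 kcal/mol; how true the harmonic treatment is lies outside these numbers. For this pair the gap's move is 0.5 kcal/mol: within the 1.6 kcal/mol that covers eight cases of ten; and an order that cannot be called in electronic energy is called in free energy: the lower barrier is the trifluoromethyl member's.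

How often such an estimate holds was counted on some computed cases of the class; for further cases it may hold less often.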